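Let us put the first structure on the board and simply look at it: `CC(N)(O)C=O`, and with labels `[OH:3][C:10]([CH:8]=[O:7])([NH2:4])[CH3:9]`. One carbon, C10, sits in the middle and has four different neighbours. It carries the methyl carbon C9, the hydroxyl oxygen O3 with H3 on it, and the amino nitrogen N4 with H4 as one of its two hydrogens. Its fourth neighbour is the aldehyde carbon C8, which is double-bonded to O7 and holds one hydrogen of its own. We see no ring and no formal charge anywhere in the drawing.

Which of several like atoms carries a label into the next step is our convention, no finding; otherwise an atom keeps its label throughout. From the first structure to the last, by the labels: C8-H4, C8-C9 and O7-H3 are there at the end and were not at the start; N4-H4, C10-C8, C9-C10 and H3-O3 were there at the start and are not at the end.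

How are these changes shared out between the two steps? What molecules do we have on the board at the joint between them? And how high do we have to go for each step?

We take the first step by itself. In step 1 C8-H4 forms and N4-H4 and C10-C8 break. Let us see which atoms that involves. In the reactant H4 is on N4 and C8 is on C10; in the product the former H4 is on C8, and C8 has no bond to C10. N4 and C8 are both neighbours of C10. At the saddle point the reacting atoms C8, H4, N4 and C10 form a ring of four atoms. What does that give? The product side is two molecules, `[H]/N=C(/C)O` plus `C=O`, with labels `[H]/[N:4]=[C:10](\[OH:3])[CH3:9]` and `[CH2:8]=[O:7]`. C8 now has two hydrogens, the former H4 among them, and its double bond to O7: this is formaldehyde. Its partner keeps C10 with the methyl carbon C9, O3 with H3, and N4, which holds one hydrogen. Between the two drawn sides C10-N4 rises to a double bond.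

What does this cost? A barrier counts from the side before its step, each molecule optimised on its own; all energies are electronic energies, without zero-point or thermal corrections, at B3LYP-D3/TZVP in the gas phase. The energies are the RGD1 data set's own, at B3LYP-D3/TZVP; the set tied each saddle point to its reaction by a trained classifier and reports no path followed from any of them at a DFT level; bond orders and charges are ours, at B3LYP-D3(BJ)/def2-SVP on its geometries. The calculation finds a barrier of 81.2 kcal/mol for step 1. The two products come with a reaction energy of 11.7 kcal/mol for step 1. For the way back we read a reverse barrier of 69.5 kcal/mol for step 1.

How far has each bond come at the saddle point? The optimised structure there has C8-H4 at 1.25 Å and N4-H4 at 1.50 Å and C10-C8 at 1.73 Å at the saddle point of step 1. For the numbers that come next, by bond order is meant the Wiberg bond order in the IAO basis, by charge the IAO charge, at B3LYP-D3(BJ)/def2-SVP on the data set's geometries. The forming bond shows a bond order of 0.56 for C8-H4 at the saddle point of step 1, and the nitrogen-hydrogen bond that it replaces shows a bond order of 0.29 for N4-H4. The breaking carbon-carbon bond has a bond order of 0.63 for C10-C8, and beside it we find a bond order of 1.12 for C10-N4.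

Now the second step, with the two molecules `[H]/[N:4]=[C:10](/[CH3:9])[OH:3]` and `[CH2:8]=[O:7]` as its reactant side. In step 2 C8-C9 and O7-H3 form and C9-C10 and H3-O3 break. By the labels, C8 and O7 are the carbon and the oxygen of formaldehyde, C9 is the methyl carbon, and O3 is the hydroxyl oxygen. In the reactants C9 is on C10 and H3 is on O3; in the products C9 is on C8 and the former H3 is on O7. At the saddle point the reacting atoms C8, C9, C10, O3, H3 and O7 form a ring of six atoms. The product side is `CCO` plus `N=C=O`, with labels `[OH:7][CH2:8][CH3:9]` and `[O:3]=[C:10]=[NH:4]`. In ethanol C8 is bonded to the methyl carbon C9, has its two hydrogens, and is bonded to O7, which carries the former H3. C8-O7 drops to a single bond. What remains of the partner is three heavy atoms: N4 with its hydrogen, C10 in the middle, and O3. C10-O3 rises to a double bond, and C10 is drawn with a double bond to N4 as well.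

How high is this one? In the calculation it comes out as a barrier of 59.8 kcal/mol for step 2. Alongside it stands a reaction energy of -14.6 kcal/mol for step 2. The way back has a reverse barrier of 74.5 kcal/mol for step 2.

And the ring of six at the saddle point, bond by bond? Its geometry has C8-C9 at 2.08 Å and O7-H3 at 1.03 Å and C9-C10 at 1.84 Å and H3-O3 at 1.52 Å at the saddle point of step 2. The two forming bonds show a bond order of 0.43 for C8-C9 and a bond order of 0.64 for O7-H3. The two breaking bonds show a bond order of 0.57 for C9-C10 and a bond order of 0.21 for H3-O3. For the two carbon-oxygen bonds we read a bond order of 1.48 for C10-O3 and a bond order of 1.34 for C8-O7.

What does the profile look like when we lay the two steps end to end? Each step is an entry of its own in the data set; we have joined them: one entry's product side is the next entry's reactant side, and its energies in the two entries agree within 0.05 kcal/mol. Whether a molecule would take this road, the numbers do not say. On where we land: this chain ends 2.9 kcal/mol below the starting molecule. On the top of the profile: no point of this chain lies higher than the saddle point of step 1, 81.2 kcal/mol above the starting molecule. On the two barriers side by side: step 1 has the largest barrier, 81.2 kcal/mol, which is also the largest rise to any later saddle point: judged by electronic energy, it is the slowest step of this chain. And for the second saddle point: the saddle point of step 2 lies 71.5 kcal/mol above the starting molecule: the products of step 1 lie 11.7 kcal/mol above the starting molecule, and step 2's barrier of 59.8 kcal/mol comes on top of that.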